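Look at the reaction as drawn, class: `c1c(cccc1)COC(=O)c1c(ccc[c:6]1[O-:9])OC.[CH3:7][Br:5]>>[c:6]1(c(C(OCc2ccccc2)=O)c(ccc1)OC)[O:9][CH3:7].[Br-:5]`. Start with what sits on the reacting atoms. On the substrate, O9 carries the negative charge and is bonded to C6, a ring carbon. One ring neighbour of C6 bears the ester group, and the methoxy group sits on the next ring carbon beyond that one. Now the other partner. In the bromomethane, C7 is a methyl carbon, with three hydrogens and Br5 on it.

What has to change? Compare the two sides and you can read it off: O9-C7 forms and C7-Br5 breaks. In the products, O9 bears the methyl group and Br5 stands alone as bromide. The step is a halide displacement at carbon by an aryloxide.

That leaves you with some open questions. How long are the two bonds at the saddle point? How much bonding does each one show there? Which partner gives electrons? And how high does the barrier lie?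

Begin with lengths, and set the pictures side by side. The bromomethane shows C7-Br5 at 1.96 Å at the path's reactant end. The saddle point has 2.03 Å for O9-C7 and 2.38 Å for C7-Br5 in the transition structure. The product has O9-C7 at 1.44 Å at the product end.

Lengths are one measure, and bond orders are another. For these, note that charges and Wiberg bond orders stem from GFN2-xTB. What do the two reacting bonds show? The transition state has an O9-C7 bond order of 0.32 at the transition state, alongside a C7-Br5 bond order of 0.56. What about the bond that joins O9 to the ring? The same structure has a C6-O9 bond order of 1.31.

Which way has charge moved between the partners? In the calculation, the substrate has given up charge at the saddle point. On the other side, the bromomethane has taken up charge at the saddle point.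

Now for the energy, and here you need the convention: counting starts at the two partners' complex, in gas-phase free energy (low modes after Grimme, 298 K, 1 atm), unless noted. Energies and geometries come from OrbMol v2, a neural network potential. So how high is it? For this step the computation finds a barrier that comes to 15.0 kcal/mol. The path began from one starting conformer. The potential approximates ωB97M-V with def2-TZVPD.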